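Look first at what sits on the reacting atoms. The nitrile ylide `CC[C:1]#[N+:4][CH2-:3]` has an ethyl group on C1, and C1 is drawn with a triple bond to N4, which carries the formal plus charge. At the other end of the ylide, C3 is a bare methylene carbon with the formal minus charge. The alkyne `C[C:6]#[C:5]c1cccc(F)c1` has two unlike ends: C5 bears the fluorophenyl ring and C6 bears a methyl group.

The ylide can meet this alkyne in two orientations, and two bonds form on each. On path 1, C1-C6 forms and C3-C5 forms: `CC[C:1]#[N+:4][CH2-:3].C[C:6]#[C:5]c1cccc(F)c1>>CC[C:1]1=[N:4][CH2:3][C:5](c2cccc(F)c2)=[C:6]1C`. On path 2, C1-C5 forms and C3-C6 forms: `CC[C:1]#[N+:4][CH2-:3].C[C:6]#[C:5]c1cccc(F)c1>>CC[C:1]1=[N:4][CH2:3][C:6](C)=[C:5]1c1cccc(F)c1`. Both products, `CC[C:1]1=[N:4][CH2:3][C:5](c2cccc(F)c2)=[C:6]1C` and `CC[C:1]1=[N:4][CH2:3][C:6](C)=[C:5]1c1cccc(F)c1`, hold a five-membered ring with one nitrogen in it. C5-C6 is drawn triple in the alkyne and double in both products, and C1-N4 likewise drops from triple to double on both paths. Path 1 leaves the aryl ring on the carbon bonded to C3 and the methyl group on the carbon bonded to C1. Path 2 swaps them, putting the aryl ring next to the ethyl-bearing C1 and the methyl group on the carbon bonded to C3.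

From the structures alone the forecaster reasoned that C3 would be the attacking end and would move in on the alkyne ahead of C1. The forecaster thought that the aryl ring would polarize the alkyne and make C6 the carbon to attack. Any negative charge growing on C5 should then spread into the ring. On path 2 the attack of C3 at C6 should put that charge where the ring could take it up. Path 1 would leave that charge on the methyl-bearing carbon, and the forecaster argued that the methyl group would be no help there. The forecaster expected that path 2 would have the lower barrier.

Unless something else is named, an energy here is an electronic energy at ωB97M-V/def2-TZVP on geometries from B3LYP-D3(BJ)/def2-SVP in the gas phase, and a barrier is counted from the separated molecules. On the two barriers: the blind forecast that path 2 would have the lower barrier does not hold: the barrier in electronic energy above the separated molecules at ωB97M-V/def2-TZVP//B3LYP-D3(BJ)/def2-SVP in the gas phase on path 2, 8.6 kcal/mol, and that on path 1, 8.8 kcal/mol, are about the same. Side by side, the barrier in electronic energy above the separated molecules at ωB97M-V/def2-TZVP//B3LYP-D3(BJ)/def2-SVP in the gas phase of path 1 and that of path 2 lie 0.2 kcal/mol apart, which counts as about the same. Path 2 and path 1 lie too close to name a winner.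

Next come the transition states themselves. The charges are IAO charges and the bond orders are of Wiberg's kind, in the IAO basis, at B3LYP-D3(BJ)/def2-SVP. The transition state is early in both paths, and the two paths are about the same in the mean share of their change in bond order that the two forming bonds have made and the synchronicity, all at the transition state. The two ends of the ylide are where the two transition states can be told apart. At the methylene end, the charge on C3 at the transition state of path 2, -0.28 e, is more negative than that at the transition state of path 1, -0.23 e. At the ethyl-bearing end, the charge on C1 at the transition state of path 2, 0.08 e, is more positive than that at the transition state of path 1, 0.05 e.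

Now the two ring products. The reaction energy in electronic energy between the separate, relaxed molecules of the two sides at ωB97M-V/def2-TZVP//B3LYP-D3(BJ)/def2-SVP in the gas phase on path 2, -94.9 kcal/mol, and that on path 1, -95.1 kcal/mol, are about the same. One more pair of barriers belongs beside these: the barrier in electronic energy above the separated molecules at B3LYP-D3(BJ)/def2-SVP in the gas phase on path 2, 5.8 kcal/mol, and that on path 1, 5.8 kcal/mol, are about the same.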